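On seeing `C/[C:7](O)=[CH:8]\[CH:5](N)[NH:9]C>>C[C:7](O)(/[CH:8]=[CH:5]/N)[NH:9]C`, the forecaster thought of a shift of the methylamino nitrogen across a three-carbon unit. The drawing gives the bookkeeping. N9 carries a methyl group and is bonded to C5, which also bears a free amino group. C7 carries a hydroxyl group and a methyl group, and both C5 and C7 are bonded to C8. C5-N9 breaks, N9-C7 forms, C7-C8 drops to a single bond and C5-C8 rises to a double bond.

The forecaster reasoned that a purely pericyclic path of this kind would be disfavoured by its orbitals. It pictured a tight arrangement close to an ion pair, with positive charge on the three carbons and negative charge on the departing nitrogen. The forecaster argued that the amino group on C5 and the hydroxyl group on C7 would stabilise that positive charge at both ends. It judged the departing methylamide anion a poor leaving group. The forecaster judged the barrier by balancing that stabilisation against the poor leaving group. The forecaster reasoned that reactant and product would be of comparable stability, so the saddle point should be central. The forecaster expected the nitrogen to stand almost equally far from C5 and C7, with the breaking bond slightly shorter than the forming one.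

Now the optimised structures. The reacting atoms N9, C5, C8 and C7 form a ring of four atoms at the transition state. The reactant has a C5-N9 distance of 1.47 Å at the reactant end of the path. The saddle point has a C5-N9 distance of 2.30 Å at the transition state. The forecast of 2.05 Å for C5-N9 was 0.25 Å too short. Turning to the new bond, the product has an N9-C7 distance of 1.45 Å at the product end of the path. The saddle point has an N9-C7 distance of 2.30 Å at the transition state. The forecast of 2.15 Å for N9-C7 was 0.15 Å too short, which counts as a hit. Side by side, N9-C7 at the transition state, 2.30 Å, and C5-N9, 2.30 Å, are about the same.

What does reaching that geometry cost? For the energies, the level is M06-2X/def2-TZVP//B3LYP-D3(BJ)/def2-SVP in the gas phase and the energies are given in electronic energy, unless something else is named; a barrier is counted from the minimum at the reactant end of the path. On the geometries optimised at B3LYP-D3(BJ)/def2-SVP, the saddle point's and those of the minima on both sides, the barrier in electronic energy above the minimum at the reactant end of the path in the gas phase comes to 56.1 kcal/mol at B3LYP-D3(BJ)/def2-SVP, 61.0 kcal/mol at ωB97M-V/def2-TZVP and 62.5 kcal/mol at M06-2X/def2-TZVP. The blind forecast of 38.0 kcal/mol for the barrier in electronic energy above the minimum at the reactant end of the path at M06-2X/def2-TZVP//B3LYP-D3(BJ)/def2-SVP in the gas phase was 24.5 kcal/mol too low. The step as a whole comes with a reaction energy in electronic energy between the minima at the two ends of the path at M06-2X/def2-TZVP//B3LYP-D3(BJ)/def2-SVP in the gas phase that comes to -5.8 kcal/mol. At this level the step is more downhill than the forecaster's guess of comparable stability suggested.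

For the state of the bonds, by bond order is meant the Wiberg bond order in the IAO basis, by charge the IAO charge, at B3LYP-D3(BJ)/def2-SVP. The two bonds to N9 show N9-C7 with a bond order of 0.31 at the transition state and C5-N9 with a bond order of 0.33. The carbon frame shows C7-C8 with a bond order of 1.37 and C5-C8 with a bond order of 1.33. N9-C7 stands at 31% of its change in bond order, and C5-N9 stands at 67% of its change in bond order. On average the two forming and breaking bonds stand at 49% of their change in bond order. The calculation also reports a synchronicity of 0.63 at the transition state. C5-N9 is further along than N9-C7 at the transition state. Along the path the bonds change in one stage. On the position of the saddle point, the blind forecast that the transition state would be central holds: the saddle point is central.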